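Start with the bonds you have to make in `C[N+:8](=[CH2:3])[N-:9]C(=O)C(F)(F)F.CC(=O)N[CH:1]=[CH2:4]>>CC(=O)N[C@@H:1]1[CH2:3][N:8](C)[N:9](C(=O)C(F)(F)F)[CH2:4]1`. C3-C1 forms and N9-C4 forms. Is anything cut outright? You will find nothing of that kind here, but two drawn double bonds give way: C3-N8 drops to a single bond, and C1-C4 drops to a single bond. Now look at what you end up with, `CC(=O)N[C@@H:1]1[CH2:3][N:8](C)[N:9](C(=O)C(F)(F)F)[CH2:4]1`. It has a five-membered ring, built from C1, C3, N8, N9 and C4. The methyl group stays on N8, the trifluoroacetyl group stays on N9, and the acetamido group stays on C1.

As drawn, from left to right, this step is a 1,3-dipolar cycloaddition of an azomethine imine to an alkene.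

Where was the geometry found? At B3LYP-D3(BJ)/def2-SVP: the saddle point, of exo shape, and the minima on both sides were optimised there. M06-2X/6-31G(d) and PBE0-D3(BJ)/def2-SVP are single points on those structures. That leaves you three questions. How high is the barrier at each level? What is the reaction energy at each level? And how far does each barrier differ from the one at the geometry's own level?

Energies are given in electronic energy at B3LYP-D3(BJ)/def2-SVP in the gas phase and a barrier is counted from the separated molecules, unless something else is named. Begin where the geometry was found: the calculation gives a 7.1 kcal/mol barrier above the separated molecules, in electronic energy at B3LYP-D3(BJ)/def2-SVP in the gas phase. Take the second level on those structures, and you have an 8.9 kcal/mol barrier above the separated molecules, in electronic energy at M06-2X/6-31G(d)//B3LYP-D3(BJ)/def2-SVP in the gas phase. The third level yields a 6.0 kcal/mol barrier above the separated molecules, in electronic energy at PBE0-D3(BJ)/def2-SVP//B3LYP-D3(BJ)/def2-SVP in the gas phase.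

What about the far end of the path, where the ring is complete? Again, take the levels one at a time. The first one gives a reaction energy of -40.5 kcal/mol between the separate, relaxed molecules of the two sides, in electronic energy at B3LYP-D3(BJ)/def2-SVP in the gas phase. Next comes a reaction energy of -47.5 kcal/mol between the separate, relaxed molecules of the two sides, in electronic energy at M06-2X/6-31G(d)//B3LYP-D3(BJ)/def2-SVP in the gas phase. The third entry is a reaction energy of -49.1 kcal/mol between the separate, relaxed molecules of the two sides, in electronic energy at PBE0-D3(BJ)/def2-SVP//B3LYP-D3(BJ)/def2-SVP in the gas phase.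

Back to the saddle point, then, and to the size of each shift, in the same order of levels. From B3LYP-D3(BJ)/def2-SVP to M06-2X/6-31G(d)//B3LYP-D3(BJ)/def2-SVP the barrier, counted from the separated molecules, rises by 1.8 kcal/mol; both barriers are in electronic energy in the gas phase. Then the third level: from B3LYP-D3(BJ)/def2-SVP to PBE0-D3(BJ)/def2-SVP//B3LYP-D3(BJ)/def2-SVP the barrier, counted from the separated molecules, falls by 1.1 kcal/mol; both barriers are in electronic energy in the gas phase. Outside that comparison, ωB97M-V/def2-TZVP, which benchmarks usually find more accurate, gives this step a barrier of 12.9 kcal/mol and a reaction energy of -42.7 kcal/mol on the same geometries.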